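Read what sits on the reacting atoms, as drawn: `[BH3-:7][NH3+:4].N#Cc1ccc([C:6](C(F)(F)F)=[O:3])cc1>>[BH2:7][NH2:4].N#Cc1ccc([C@H:6](C(F)(F)F)[OH:3])cc1`. The step drawn here, read from left to right, is a transfer of two hydrogens from an amine borane to a carbonyl group. Start on the left. What do you see in `[BH3-:7][NH3+:4]`? A boron and a nitrogen bonded to each other: B7 carries a formal negative charge and three hydrogens, H7 among them, while N4 carries a formal positive charge and three hydrogens, H4 among them. And its partner, `N#Cc1ccc([C:6](=[O:3])C(F)(F)F)cc1`? That is a ketone. Its carbonyl carbon C6, double-bonded to O3, bears a trifluoromethyl group and a six-membered benzene ring, and that ring has a cyano group para to C6. Now the right side. What is `[BH2:7][NH2:4]`? It is the aminoborane, with B7 and N4 drawn free of formal charge and with two hydrogens on each. And `N#Cc1ccc([C@@H:6]([OH:3])C(F)(F)F)cc1`? That is an alcohol, with O3 as its hydroxyl oxygen. Which bonds are new on the right? H4-O3 forms, joining the hydrogen that stood on nitrogen to the carbonyl oxygen, and H7-C6 forms, joining the hydrogen that stood on boron to the carbonyl carbon. Which bonds are lost? H4-N4 breaks, and B7-H7 breaks. What happens to C6-O3? Drawn double on the left, it drops to a single bond on the right. You will also see that C6 on the right is a stereocentre, drawn with one defined configuration. A reaction energy here is the product side's energy less the reactant side's, taken between the separate, relaxed molecules of the two sides; the geometries, the harmonic frequencies and the energies all come from one level, B3LYP-D3(BJ)/def2-SVP in the gas phase; throughout this class two molecules become two others. The correction of this step is +1.1 kcal/mol: its reaction energy is -25.3 kcal/mol in electronic energy and -24.2 kcal/mol with zero-point energy. The correction is a change in zero-point energy, the energy that every vibration keeps even at absolute zero: the product side's less the reactant side's. For the 2,071 computed steps of whatever class in which two molecules become two others, the largest with 23 non-hydrogen atoms, +1.2 kcal/mol is the median correction, and from -0.2 kcal/mol to +1.8 kcal/mol lie four in five; so a step of no known class is estimated by its electronic reaction energy plus 1.2 kcal/mol, with 1.4 kcal/mol as the margin. A step run backwards has the opposite correction, though, so that estimate holds only for steps like those counted. Among 296 counted steps of this class the median correction is +1.7 kcal/mol; +1.1 kcal/mol to +2.2 kcal/mol holds four in five; this step's own correction lies at the lower end of that range. For a further step of the class: add 1.7 kcal/mol to its electronic reaction energy to obtain the one with zero-point energy; margin 0.6 kcal/mol (how far that range reaches from its median); neither margin says how accurate a reaction energy is at this level: each measures the spread of the correction. This step by the coarser rule: -24.1 kcal/mol, against -24.2 kcal/mol from the calculation, a gap of 0.1 kcal/mol, inside that rule's margin of 1.4 kcal/mol. The class's rule, worked likewise: -25.3 kcal/mol plus 1.7 kcal/mol gives -23.6 kcal/mol, 0.6 kcal/mol from the computed -24.2 kcal/mol, inside the class's margin of 0.6 kcal/mol; the nearer estimate is the coarser one.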